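Notes to self on this step. Reactant end of the path, every bond still as drawn on the left of the reaction: `c1ccc([C:8]#[N+:2][S-:3])cc1.CS(=O)(=O)[C:5](C)=[CH2:9]>>CS(=O)(=O)[C@@:5]1(C)[C:8](c2ccccc2)=[N:2][S:3][CH2:9]1`.

Left partner: a phenyl ring carries C8, C8 is triple-bonded to N2, and N2 is bonded to S3. Formal plus on N2, formal minus on S3. Right partner: an alkene, with C5 double-bonded to C9. C5 carries a methyl group and a methylsulfonyl group; C9 is the methylene end, with its two hydrogens and nothing else.

As drawn, from left to right, this step is a 1,3-dipolar cycloaddition of a nitrile sulfide to an alkene.

Now read the right-hand side atom by atom. Two bonds form: C8-C5 and S3-C9. C5-C9 drops to a single bond. C8-N2 is drawn triple on the left and double on the right. The nitrogen-sulfur link is drawn on both sides. The formal charges are gone on the right. The phenyl ring stays on C8, which ends bonded to N2 and C5 as well. The methyl and methylsulfonyl groups stay on C5, which ends with four neighbours and no hydrogen. C9 ends bonded to C5 and S3. The product as drawn holds a five-membered ring with one nitrogen and one sulfur in it.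

Two conventions for everything below. Energies: energies are given in electronic energy at B3LYP-D3(BJ)/def2-SVP in the gas phase and a barrier is counted from the complex of the two partners, unless something else is named. For the bonds: by bond order is meant the Wiberg bond order in the IAO basis, by charge the IAO charge.

Now the path. Look at the pair C8 and C5 and at the pair S3 and C9: once 2% of the stretch of the path in which the bonds change lies behind, the electronic energy at B3LYP-D3(BJ)/def2-SVP in the gas phase has come to 4.3 kcal/mol above the complex of the two partners; C8-C5 measures 2.93 Å (bond order 0.02), S3-C9 measures 2.91 Å (0.08).

Where does the transition state lie?

The transition state comes at 51% of the stretch of the path in which the bonds change.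

How high does it stand?

The step has a barrier that comes to 13.0 kcal/mol above the complex of the two partners, in electronic energy at B3LYP-D3(BJ)/def2-SVP in the gas phase. Beside it stands a barrier that comes to 14.8 kcal/mol above the complex of the two partners, in electronic energy at ωB97M-V/def2-TZVP//B3LYP-D3(BJ)/def2-SVP in the gas phase.

How far have the two forming bonds come at the transition state, taken as a pair?

The two forming bonds have made 34% of their change in bond order at the transition state, on average: by that measure (under 40% early, over 60% late) it is early; where it lies on the way, in per cent of the stretch, is another measure. Along the path the bonds change in one stage.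

Back to the same two pairs of atoms, C8 with C5 and S3 with C9: once 97% of the stretch of the path in which the bonds change lies behind, the electronic energy at B3LYP-D3(BJ)/def2-SVP in the gas phase has come to 16.1 kcal/mol below the complex of the two partners; C8-C5 measures 1.68 Å (bond order 0.88), S3-C9 measures 2.00 Å (0.90).

From the point at 97% of that stretch the energy has 11.2 kcal/mol yet to fall to the minimum at the product end of the path. The step comes with a reaction energy of -27.3 kcal/mol between the minima at the two ends of the path, in electronic energy at B3LYP-D3(BJ)/def2-SVP in the gas phase. For steps of this kind the more reliable ωB97M-V/def2-TZVP puts the reaction energy about 10 kcal/mol lower than B3LYP-D3(BJ)/def2-SVP does, which would make it about -37 kcal/mol for this step.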